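`C[c:3]1[n:8][n:9](-c2cccnc2)[c:5](=O)[o:4]1>>C[C:3]#[N+:8][N-:9]c1cccnc1.O=[C:5]=[O:4]`

`C[Si](C)(C)C[n:9]1[n:8][c:3](C)[o:4][c:5]1=O>>C[Si](C)(C)C[N-:9][N+:8]#[C:3]C.O=[C:5]=[O:4]`

Taken from left to right as drawn, the one reaction is a loss of carbon dioxide from a 1,3,4-oxadiazol-2(3H)-one to a nitrile imine and so is the other.

The single change between the two structures lies on N9: the 3-pyridyl member carries a pyridine ring there, joined through a ring carbon, and the (trimethylsilyl)methyl member carries a methylene carbon that bears the silicon atom. On the left-hand side of each reaction stands one neutral molecule built on a five-membered ring. Its ring atoms run C3, N8, N9, C5, O4 and back to C3, with a carbonyl oxygen outside the ring on C5. The right-hand side holds two molecules: an open chain of C3, N8 and N9, and carbon dioxide, made up of C5, O4 and the carbonyl oxygen. In both members C3-O4 breaks and N9-C5 breaks, and the ring is gone. As drawn, C3-N8 rises to a triple bond and C5-O4 rises to a double bond. On the right-hand side N8 bears a positive formal charge and N9 a negative one. The changed group sits directly on N9, an atom whose bonds change, on both sides: in the ring it stands on the nitrogen between N8 and C5, and in the open chain on the negatively charged end. Carbon dioxide holds no part of it.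

Structures are not part of the comparison: reactants and products are those of B3LYP-D3(BJ)/def2-SVP, and so are the harmonic frequencies; the reaction energies compared come from the single level B3LYP-D3(BJ)/def2-SVP, for the gas phase; two reaction energies within 1.0 kcal/mol of each other are too close to call; otherwise the more negative one is named as the lower; right-hand side less left-hand side, taken between the separate, relaxed molecules of the two sides: that is either member's reaction energy; free energy is meant at 298.15 K, with each molecule as an ideal gas at 1 atm; one molecule ends as two in both reactions: translation and rotation are gained at the cost of vibration, a gain of entropy that the free energy counts and the electronic energy does not.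

In electronic energy the 3-pyridyl member shows a reaction energy of 44.0 kcal/mol, the (trimethylsilyl)methyl member one of 50.4 kcal/mol, so that the 3-pyridyl member lies 6.4 kcal/mol lower.

For the reaction energy in free energy the calculation returns 27.3 kcal/mol for the 3-pyridyl member and 34.0 kcal/mol for the (trimethylsilyl)methyl member; the two differ by 6.7 kcal/mol, with the 3-pyridyl member the lower.

Run the (trimethylsilyl)methyl member's reaction forwards and the 3-pyridyl member's backwards, on paper: the energy of that exchange is the (trimethylsilyl)methyl member's reaction energy less the 3-pyridyl member's.

The shifts from electronic energy to free energy are -16.7 kcal/mol (the 3-pyridyl member) and -16.4 kcal/mol (the (trimethylsilyl)methyl member); the difference was +6.4 kcal/mol and becomes +6.7 kcal/mol: a change of 0.3 kcal/mol.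

In this class, where 86 pairs of 41 reactions are counted, signs aside, the median is 16.4 kcal/mol for a reaction energy's shift and 0.3 kcal/mol for a difference's change, and 0.7 kcal/mol bounds the change in eight pairs out of ten; 49 pairs can be ranked in electronic energy, and in free energy the ranking is unchanged in 44, reversed in none and lost, as too close, in 5; this pair is part of that count.

If a further pair from the class is to be judged, take the difference in free energy to be its value in electronic energy: within 0.7 kcal/mol of that value eight times out of ten; the lower member stays the lower in 44 of 49 pairs that can be ranked; the 0.3 kcal/mol of a difference compares with 16.4 kcal/mol for a reaction energy on its own: at least double; what is measured is the change of the kind of energy, not the error of the harmonic treatment.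

Held against that rule, this pair's difference changes by 0.3 kcal/mol, within the rule's 0.7 kcal/mol; and the 3-pyridyl member keeps the lower reaction energy from electronic energy to free energy.

How often such an estimate holds was counted on some computed cases of the class; for further cases it may hold less often.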